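The forecaster could see the structures, the bonds that change, the level and the medium; it saw no number of the calculation. The step as drawn is `c1c[cH:5][c:6](C2OCCO2)[cH:1][c:10]1[O:3][CH2:11][CH:9]=[CH2:4]>>C1=C[CH:5]=[C:6](C2OCCO2)[C@H:1]([CH2:4][CH:9]=[CH2:11])[C:10]1=[O:3]`.

As drawn, from left to right, this step is a Claisen-type [3,3]-sigmatropic rearrangement of an allyl vinyl or allyl aryl ether, sulfide or amine.

What do the structures themselves say? In the ether, O3 links the ring carbon C10 to the allyl chain through C11. C1 is the ring carbon between C10 and C6, and C6 bears the cyclic acetal group. C1-C4 forms and O3-C11 breaks. C10-O3 rises to a double bond, and so does C11-C9, while C9-C4 drops to a single bond. In the carbon ring, C1-C10 and C6-C1 drop to single bonds and C5-C6 rises to a double bond.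

What should all this cost? The forecaster reasoned that the benzene ring would be given up on the way to the dienone, and that this would make the step demanding. It also expected the boat arrangement of the six ring atoms to add to the barrier. The acetal group beside C1 should raise it further.

What would the two changing bonds look like at the saddle point? The forecaster pictured a stretched O3-C11 and a C1-C4 that would still be the longer of the two.

Where on the path would the saddle point lie? The forecaster judged that the dienone would lie above the ether, which should push the saddle point toward the product. The forecaster concluded that bonds would be made and broken to comparable degrees, so that the position would be central.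

How high is the barrier, then? What follows is electronic energy at ωB97M-V/def2-TZVP on geometries from B3LYP-D3(BJ)/def2-SVP in the gas phase, with each barrier counted from the minimum at the reactant end of the path, wherever nothing else is named. For the step as a whole the calculation gives a 9.9 kcal/mol reaction energy at ωB97M-V/def2-TZVP//B3LYP-D3(BJ)/def2-SVP in the gas phase, in electronic energy, between the minima at the two ends of the path. The climb to the saddle point comes out as a barrier of 44.0 kcal/mol at ωB97M-V/def2-TZVP//B3LYP-D3(BJ)/def2-SVP in the gas phase, in electronic energy, above the minimum at the reactant end of the path. The blind forecast of 37.5 kcal/mol for the barrier in electronic energy above the minimum at the reactant end of the path at ωB97M-V/def2-TZVP//B3LYP-D3(BJ)/def2-SVP in the gas phase came out 6.5 kcal/mol too low.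

How long are the two bonds? The ether begins with O3-C11 measuring 1.42 Å at the reactant end of the path. Next comes O3-C11 measuring 2.19 Å at the transition state. The forecast of 1.98 Å for O3-C11 came out 0.21 Å too short. For the bond being made, the optimised structure has C1-C4 measuring 2.27 Å. The forecast of 2.28 Å for C1-C4 came out 0.01 Å too long, which counts as a hit. The path ends with C1-C4 measuring 1.58 Å at the product end of the path.

What do the other bonds look like at the saddle point? The six atoms in which the bonds form and break lie in a boat. The charges are IAO charges and the bond orders are of Wiberg's kind, in the IAO basis, at B3LYP-D3(BJ)/def2-SVP. Around that ring the optimised structure has a C10-O3 bond order of 1.46 at the transition state, a C11-C9 bond order of 1.53 and a C9-C4 bond order of 1.43. In the carbon ring stand a C1-C10 bond order of 1.18, a C6-C1 bond order of 1.25 and a C5-C6 bond order of 1.54.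

What of the charges on the atoms of the two changing bonds? The ether has a charge of -0.33 e on O3 at the reactant end of the path and a charge of -0.04 e on C11. The saddle point has a charge of -0.46 e on O3 at the transition state and a charge of -0.16 e on C11. For the other pair, the ether has a charge of -0.21 e on C1 at the reactant end of the path and a charge of -0.29 e on C4. The saddle point has a charge of -0.16 e on C1 at the transition state and a charge of -0.19 e on C4.

Does anything stand between the two ends of the path? The path runs in one stage, and along the path O3-C11 changes before C1-C4.

How far have the two bonds come at the saddle point? The bond being made has a C1-C4 bond order of 0.34 at the transition state, and the bond being broken has an O3-C11 bond order of 0.26. C1-C4 stands at 36% of its change in bond order; O3-C11 stands at 73% of its change in bond order. Bond breaking has thus run further ahead of bond making than the forecast of comparable degrees suggested. The calculation also gives a synchronicity of 0.67 at the transition state. The two forming and breaking bonds have made 55% of their change in bond order on average at the transition state. The blind forecast that the transition state would be central holds: this is a central transition state.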